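How high is the barrier when one aromatic ring swings past its neighbour in these molecules? OrbMol v2 (a neural network potential) supplied the energies and structures. Let me go through the drawings before any energy comes in.

The first is `O=[N+]([O-])c1c(CS(=O)(=O)c2ccccc2)[n:7][c:6]2n1cc(Cl)[cH:5][c:4]2-[c:1]1[cH:2]ccc[c:3]1CO`, compound P. A benzene ring with a hydroxymethyl group sits on the pyridine half of a fused imidazole and pyridine core; the pyridine half also holds a chlorine, and the imidazole half holds a nitro group and a phenylsulfonylmethyl group. Next to the axis of compound P, C6 belongs to a fused ring, C5 bears a hydrogen, C3 bears a methylene carbon and C2 bears a hydrogen.

The second is `C[CH2:12][c:16]1ccc[cH:9][c:13]1-[c:10]1[c:14]2cc(CN3CC(C(=O)O)C3)sc2cc[cH:15]1`, compound Q. An ethyl-substituted benzene ring sits on the benzene half of a benzothiophene, and the sulfur ring carries a methylene link to the nitrogen of an azetidine with a carboxylic acid on it. Next to the axis of compound Q, C16 bears a methylene carbon, C9 bears a hydrogen, C14 belongs to a fused ring and C15 bears a hydrogen.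

The third is `CCNC(=O)c1[nH]c2c(=O)n(C)[cH:18][c:21](-[c:20]3[c:23](Cc4c(C)cccc4C)ccc[cH:24]3)[c:17]2[cH:22]1`, compound R. A benzene ring sits on the pyridone half of a fused pyrrole and pyridone core, with a methyl on the pyridone nitrogen and an ethyl amide on the pyrrole. Its benzene ring leads through a methylene link to a phenyl ring with methyl groups on both sides of that link. Around C21-C20 of compound R, C23 bears a methylene carbon, C24 bears a hydrogen, C17 belongs to a fused ring and C18 bears a hydrogen.

In each the step is the passage of two joined aromatic rings through a common plane. How do the barriers rank? I take the geometry of each passage first.

In the flat form of compound P C6 lines up with C2, and C5 with C3. At the transition state the angle between the two ring planes of compound P comes to 3°; it is about 75° at the start and about 55° at the end. At the saddle point, where C6 of compound P meets C2, N7···H2 is down to 2.00 Å.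

In the flat form of compound Q C16 lines up with C15, and C9 with C14. The angle between the two ring planes of compound Q goes from about 70° at the start to 3° in the transition state and to about 75° at the end. On the edge where C16 of compound Q faces C15, the closest contact at the saddle point is H12···H15 at 1.79 Å.

Going through the plane brings C17 of compound R past C24 and C18 past C23. The twist of one ring against the other of compound R moves from about 70° through 0° at the saddle point to about 70°. Where C17 of compound R passes C24, H22···H24 closes to 1.70 Å in the transition structure.

The potential aims to copy ωB97M-V in def2-TZVPD. Now for the energies. The zero is the starting minimum, in gas-phase electronic energy. The calculation returns an 8.7 kcal/mol barrier for compound P. Each barrier comes from one starting conformer only. The same treatment gives a barrier of 14.6 kcal/mol for compound R and a climb of 20.0 kcal/mol to the saddle point for compound Q. The end of compound P lies at 0.1 kcal/mol against the start, which counts as level. End minus start of compound Q is 0.0 kcal/mol, too little to call one the lower. End minus start of compound R is 0.2 kcal/mol, too little to call one the lower.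

From the lowest barrier to the highest the order is compound P, compound R, compound Q. That settles the ranking for these drawings. These molecules differ in more than the groups beside the axis. Keep this in mind when you read across the series, from the sulfone to the azetidine acid to the amide. Each molecule has one located transition state here, and others may exist.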